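I start with what is drawn. The first molecule is `C[N:9]=[N+:1]=[N-:5]`. A methyl group sits on N9, N1 stands in the middle with the formal plus charge, and N5 is the bare terminal nitrogen with the formal minus charge. The second molecule is `COc1cccc([C:6]#[CH:7])c1`. C7 carries a hydrogen and nothing else. C6 carries the benzene ring, and the methoxy group stands meta to that attachment. So each molecule has one substituted end and one bare end.

The two molecules must join at both ends. Two new bonds form, each between a carbon and a nitrogen. That leaves exactly two ways to pair the ends. I write down the first: `C[N:9]=[N+:1]=[N-:5].COc1cccc([C:6]#[CH:7])c1>>COc1cccc(-[c:6]2[n:9](C)[n:1][n:5][cH:7]2)c1`. Here N9-C6 forms and N5-C7 forms. I call this the substituted carbon at substituted nitrogen path. Its product is `COc1cccc(-c2cnnn2C)c1`, with the methyl group and the benzene ring on neighbouring ring atoms. The second way is `C[N:9]=[N+:1]=[N-:5].COc1cccc([C:6]#[CH:7])c1>>COc1cccc(-[c:6]2[n:5][n:1][n:9](C)[cH:7]2)c1`. Here N9-C7 forms and N5-C6 forms. This is the substituted carbon at terminal nitrogen path, and its product is `COc1cccc(-[c:6]2[cH:7][n:9](C)[n:1][n:5]2)c1`. In that product C7 stands between N9 and C6. Each product holds a ring of five atoms: the three nitrogens and the two alkyne carbons. The pairing is the one thing that separates the two paths.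

What would one expect from these structures alone? The forecaster reasoned that the two barriers would be close. The forecaster mistook N5 for the nucleophilic end of the azide and N9 for the electrophilic end, though in an azide the substituted nitrogen is the nucleophilic end and the terminal nitrogen the electrophilic one. From that mistaken premise it reasoned that C6 would best accept electron density from N5, since negative charge there could spread into the ring, but this too is a mistake: attack at C6 puts the negative charge on C7, where it cannot spread into the ring. The forecaster judged that the methoxy group would not change which end was favoured. The forecaster argued that the other pairing would put the methyl group and the ring next to each other at a small cost. The forecaster expected that the path forming N5-C6 and N9-C7 would have the lower barrier. It guessed a figure for the gap by which that path would lie below the other.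

Here the level is ωB97M-V/def2-TZVP//B3LYP-D3(BJ)/def2-SVP in the gas phase, energies are told in electronic energy and a barrier is measured from the separated molecules, save where something else is named. Now the two barriers: the blind forecast that the substituted carbon at terminal nitrogen path would have the lower barrier does not hold: the barrier in electronic energy above the separated molecules at ωB97M-V/def2-TZVP//B3LYP-D3(BJ)/def2-SVP in the gas phase on the substituted carbon at terminal nitrogen path, 20.5 kcal/mol, is higher than that on the substituted carbon at substituted nitrogen path, 18.7 kcal/mol. The blind forecast of 1.2 kcal/mol for the gap by which the substituted carbon at terminal nitrogen path would lie below the other, both barriers taken in electronic energy above the separated molecules at ωB97M-V/def2-TZVP//B3LYP-D3(BJ)/def2-SVP in the gas phase, came out 3.0 kcal/mol too large.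

I commit to the result before going on. The substituted carbon at substituted nitrogen path is favoured over the substituted carbon at terminal nitrogen path, of the paths computed. In the calculation, the barrier in electronic energy above the separated molecules at ωB97M-V/def2-TZVP//B3LYP-D3(BJ)/def2-SVP in the gas phase of the substituted carbon at terminal nitrogen path lies 1.8 kcal/mol above that of the substituted carbon at substituted nitrogen path.

Now I go to the saddle points. At each transition state the reacting atoms form a ring of five atoms. Charges are IAO charges and bond orders are Wiberg bond orders in the IAO basis, at B3LYP-D3(BJ)/def2-SVP. I take the substituted carbon at substituted nitrogen path and compare its two forming bonds: N9-C6 at the transition state of the substituted carbon at substituted nitrogen path, 2.24 Å, is longer than N5-C7, 2.13 Å. How far along are they? At the transition state of the substituted carbon at substituted nitrogen path, N5-C7 and N9-C6 are about equally far along. I do the same for the substituted carbon at terminal nitrogen path: N9-C7 at the transition state of the substituted carbon at terminal nitrogen path, 2.15 Å, is shorter than N5-C6, 2.28 Å. Again I ask how far along they are. At the transition state of the substituted carbon at terminal nitrogen path, N9-C7 and N5-C6 are about equally far along. Where does each transition state stand on its path? The transition state is early in both paths. What about the two nitrogens that take the new bonds? The two paths are about the same in the charge on N9 and the charge on N5, all at the transition state.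

I turn to the products. For the two sides of each reaction, the reaction energy in electronic energy between the separate, relaxed molecules of the two sides at ωB97M-V/def2-TZVP//B3LYP-D3(BJ)/def2-SVP in the gas phase on the substituted carbon at substituted nitrogen path, -74.9 kcal/mol, is higher than that on the substituted carbon at terminal nitrogen path, -76.5 kcal/mol. One last check on the gap: the barrier in electronic energy above the separated molecules at B3LYP-D3(BJ)/def2-SVP in the gas phase on the substituted carbon at substituted nitrogen path, 13.2 kcal/mol, is lower than that on the substituted carbon at terminal nitrogen path, 14.9 kcal/mol.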